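`[CH:2]#[N+:7][O-:8].CC[C:1](C(F)(F)F)=[O:9]`

The ring in which the bonds change has five atoms, C2, N7 and O8 on one partner and C1 and O9 on the other, and the reaction is drawn as `[CH:2]#[N+:7][O-:8].CC[C:1](C(F)(F)F)=[O:9]>>CC[C@:1]1(C(F)(F)F)[O:8][N:7]=[CH:2][O:9]1`. C1 carries an ethyl group and a trifluoromethyl group, and it starts as the carbon of the carbonyl group. C2-O9 and O8-C1 are the two new bonds, and they close the ring. O9-C1 drops to a single bond. C2-N7 is drawn triple on the left and double on the right. The step drawn here, read from left to right, is a 1,3-dipolar cycloaddition of a nitrile oxide to a carbonyl group.

How high is the barrier of this step, and in which kind of energy? From which point does the count begin? Where does the step lead?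

Unless the sentence names something else, read every energy as electronic energy at ωB97M-V/def2-TZVP on geometries from B3LYP-D3(BJ)/def2-SVP in the gas phase and every barrier as measured from the separated molecules. The calculation gives a 12.2 kcal/mol barrier above the separated molecules, in electronic energy at ωB97M-V/def2-TZVP//B3LYP-D3(BJ)/def2-SVP in the gas phase. With the zero-point term included, the saddle point stands at a 13.8 kcal/mol barrier above the separated molecules, in electronic energy with zero-point energy at ωB97M-V/def2-TZVP//B3LYP-D3(BJ)/def2-SVP in the gas phase. The next kind of energy brings a 12.6 kcal/mol barrier above the separated molecules, in enthalpy at ωB97M-V/def2-TZVP//B3LYP-D3(BJ)/def2-SVP in the gas phase. The harmonic treatment of free energy yields a 25.9 kcal/mol barrier above the separated molecules, in free energy (harmonic, 1 atm) at ωB97M-V/def2-TZVP//B3LYP-D3(BJ)/def2-SVP in the gas phase.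

The treatment of low modes after Grimme gives each vibration an entropy between that of a harmonic oscillator and that of a free rotor, closer to the rotor the softer the vibration, and it leaves zero-point energy and enthalpy harmonic. This treatment yields a 25.8 kcal/mol barrier above the separated molecules, in free energy (low modes after Grimme, 1 atm) at ωB97M-V/def2-TZVP//B3LYP-D3(BJ)/def2-SVP in the gas phase. The standard state is the remaining choice. For the harmonic case, the computed value is a 24.0 kcal/mol barrier above the separated molecules, in free energy (harmonic, 1 M) at ωB97M-V/def2-TZVP//B3LYP-D3(BJ)/def2-SVP in the gas phase. With the low modes treated after Grimme, the saddle point stands at a 23.9 kcal/mol barrier above the separated molecules, in free energy (low modes after Grimme, 1 M) at ωB97M-V/def2-TZVP//B3LYP-D3(BJ)/def2-SVP in the gas phase.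

The count can also open at the minimum that the two molecules form with each other. From there, the calculation arrives at an 18.1 kcal/mol barrier above the complex of the two partners, in electronic energy at ωB97M-V/def2-TZVP//B3LYP-D3(BJ)/def2-SVP in the gas phase. The same starting point in free energy brings a 21.7 kcal/mol barrier above the complex of the two partners, in free energy (harmonic, 1 atm) at ωB97M-V/def2-TZVP//B3LYP-D3(BJ)/def2-SVP in the gas phase. With the low modes after Grimme, it brings a 20.7 kcal/mol barrier above the complex of the two partners, in free energy (low modes after Grimme, 1 atm) at ωB97M-V/def2-TZVP//B3LYP-D3(BJ)/def2-SVP in the gas phase.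

How far apart do the two zeros lie? Counted from the complex of the two partners the barrier in electronic energy at B3LYP-D3(BJ)/def2-SVP in the gas phase is 7.3 kcal/mol higher than counted from the separated molecules. Keep basis-set superposition in mind: with a double-zeta basis, partners that sit close use each other's basis functions, so the complex and the saddle point both come out a few kcal/mol too low relative to the separated molecules.

The path ends with a -27.6 kcal/mol reaction energy between the minima at the two ends of the path, in electronic energy at B3LYP-D3(BJ)/def2-SVP in the gas phase. The step also shows a -35.5 kcal/mol reaction energy between the minima at the two ends of the path, in electronic energy at ωB97M-V/def2-TZVP//B3LYP-D3(BJ)/def2-SVP in the gas phase.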